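What has to happen to the bonds in `C[C:4](=O)[O:1][CH:2]1CC[CH:5]1N>>C[C:4](=O)[CH:5](N)CC[CH:2]=[O:1]`?

C5-C4 has to be made, C5-C2 and C4-O1 have to be broken, and C2-O1 rises to a double bond. In this step, as in every member of its class, a carbon-carbon bond forms, a carbon-carbon bond breaks, a carbon-oxygen bond breaks and a carbon-oxygen single bond becomes a double bond; the members are steps that start from one molecule, all from two public data sets and recomputed here. For the class it counts which bonds change and which of them share an atom, nothing else in the molecule; no member has more than 10 non-hydrogen atoms.

Let us read the reactant atom by atom. It is a cyclobutane, a four-membered ring of carbon atoms, with substituents on two neighbouring ring carbons, C2 and C5. C2 carries one hydrogen and O1, the oxygen that joins the ring to an acetate group. C5 carries one hydrogen and the amino group. Each of these two carbons also has a methylene neighbour in the ring, and those two methylene groups are bonded to each other. C4 is the carbonyl carbon of the acetate group: it bears a methyl group and a carbonyl oxygen, and its third bond goes to O1. O1 is therefore bonded to both C2 and C4, and C5-C2 is a bond of the ring, so breaking it leaves an open chain. At the saddle point the reacting atoms C2, O1, C4 and C5 form a ring of four atoms. The product has the new C5-C4 bond: C5 now bears an acetyl group, whose C4 is a ketone carbon, next to its amino group. At the other end of the chain C2 is an aldehyde carbon, with O1 as its carbonyl oxygen.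

The two barriers told here count from the minimum at the reactant end of the path; in this class one molecule passes through the saddle point; all at B3LYP-D3(BJ)/def2-SVP, geometries and harmonic frequencies too, as an ideal gas at 298.15 K and 1 atm. Three terms lead from the electronic barrier to the free energy of activation: zero-point energy, thermal enthalpy, and minus the temperature times the entropy, each as a change. A correction of -1.5 kcal/mol leads from this step's barrier of 72.4 kcal/mol in electronic energy to 70.9 kcal/mol in free energy. In the 101 steps counted for this class the median correction is -2.6 kcal/mol, four in five from -4.7 kcal/mol to -1.3 kcal/mol; this step's correction lies inside that range. For a further step of the class: its electronic barrier less 2.6 kcal/mol, margin 2.1 kcal/mol: enough in at least four of five counted steps. Here: 69.8 kcal/mol with the median correction, 70.9 kcal/mol by the calculation: 1.1 kcal/mol apart, inside the margin.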